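Shown `C/[N+:6]([CH2-:2])=[CH:8]\c1ccc([N+](=O)[O-])cc1.FC(F)(F)[C:4]#[CH:1]>>C[N:6]1[CH2:2][C:4](C(F)(F)F)=[CH:1][C@@H:8]1c1ccc([N+](=O)[O-])cc1`, the forecaster thought of a filled orbital on one molecule feeding an empty orbital on the other. The step drawn here, read from left to right, is a 1,3-dipolar cycloaddition of an azomethine ylide to an alkyne. Partner A is `[CH2-:2]/[N+:6](C)=[CH:8]/c1ccc([N+](=O)[O-])cc1`, which bears C2, N6 and C8, and partner B is `[CH:1]#[C:4]C(F)(F)F`, which bears C1 and C4. Two bonds form, C8-C1 and C2-C4. The product is a five-membered ring.

The forecaster reasoned that partner A should be a strong nucleophile and that the trifluoromethyl group should leave partner B short of electrons. That flow of electrons was expected to keep the barrier low. Two things were expected to push it back up. The para-nitrophenyl group on C8 should spread out the negative charge of partner A and make it less nucleophilic. The alkyne should also have to bend its substituents out of line, and that should cost distortion energy. The forecaster judged that the barrier would come from the balance of these pulls.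

Next came the two new bonds, which the forecaster reasoned should be unequal. It thought C1 should be the more electrophilic end of the triple bond and C2 the more nucleophilic end of partner A. These two preferences were expected to pull in opposite directions. The forecaster reasoned that the large aryl group on C8 should hold back approach at that end and that the small methylene C2 should close onto C4 more readily. The forecaster expected C2-C4 to be the shorter distance at the transition state and C8-C1 the longer one. A low barrier and an exothermic ring closure should mean both bonds still long and the alkyne only mildly bent, and the forecaster concluded that the transition state would be early.

Now the calculation. The saddle point on the way to the ring carries a single imaginary frequency of 216i cm-1. The optimised structure has a C8-C1 distance of 2.55 Å at the transition state, and the forecast of 2.45 Å for C8-C1 was 0.10 Å too short, which counts as a hit. Across the other pair of atoms the saddle point shows a C2-C4 distance of 2.47 Å. The forecast of 2.25 Å for C2-C4 was 0.22 Å too short. The finished ring carries a C8-C1 distance of 1.51 Å at the product end of the path and a C2-C4 distance of 1.51 Å. Of the stretching of the two forming bonds in the imaginary mode, C2-C4 makes up 63%.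

On to the energies. Energies are given in electronic energy at ωB97M-V/def2-TZVP//B3LYP-D3(BJ)/def2-SVP in the gas phase and a barrier is counted from the complex of the two partners, unless something else is named. Getting each partner into shape has its price, and the electronic distortion energy of partner A at B3LYP-D3(BJ)/def2-SVP in the gas phase, 3.6 kcal/mol, is smaller than that of partner B, 4.8 kcal/mol. The two distorted partners then meet with an electronic interaction energy of -15.1 kcal/mol between the two distorted partners at the transition state at B3LYP-D3(BJ)/def2-SVP in the gas phase. The calculation gives a 1.5 kcal/mol barrier at ωB97M-V/def2-TZVP//B3LYP-D3(BJ)/def2-SVP in the gas phase, in electronic energy, above the complex of the two partners, and the blind forecast of 11.0 kcal/mol for the barrier in electronic energy above the complex of the two partners at ωB97M-V/def2-TZVP//B3LYP-D3(BJ)/def2-SVP in the gas phase was 9.5 kcal/mol too high. The whole step comes to a -85.4 kcal/mol reaction energy at ωB97M-V/def2-TZVP//B3LYP-D3(BJ)/def2-SVP in the gas phase, in electronic energy, between the minima at the two ends of the path.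

That leaves the look of the transition state. By bond order is meant the Wiberg bond order in the IAO basis, by charge the IAO charge, at B3LYP-D3(BJ)/def2-SVP. How far have the new bonds come? The saddle point has a C8-C1 bond order of 0.17 at the transition state and a C2-C4 bond order of 0.18. Of the bonds already there, the same structure has a C1-C4 bond order of 2.65 and a C2-N6 bond order of 1.39. C8-C1 has covered 14% of the way to its product bond order, and C2-C4 has covered 16% of the way to its product bond order. At the transition state, C2-C4 and C8-C1 are about equally far along. Along the path the bonds change in one stage. The two forming bonds have made 15% of their change in bond order on average at the transition state. The blind forecast that the transition state would be early holds: the transition state is early.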